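`COCN=[C:4]=[N:2]COC.C[C:5](=[O:1])[OH:7]`

How high is the barrier of the step below, and what does that number depend on? The central carbon C4 stands between N2 and a second nitrogen, joined to each by a double bond, and each nitrogen carries a methoxymethyl group. The partner is acetic acid: C5 bears a methyl group, a double bond to O1 and a single bond to O7, and O7 carries H7. The reaction as drawn is `COCN=[C:4]=[N:2]COC.C[C:5](=[O:1])[OH:7]>>COC/N=[C:4](/[NH:2]COC)[O:1][C:5](C)=[O:7]`. The step drawn here, read from left to right, is an addition of a carboxylic acid to a carbodiimide over a ring of six, giving the O-acylisourea.

In the drawing, N2-H7 and C4-O1 form and O7-H7 breaks. C5-O7 gains double-bond character, while N2-C4 and O1-C5 each drop to a single bond.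

The forecaster reasoned that O1 would attack C4 as H7 moved across to N2 in one concerted event. It judged the cyclic transfer of the proton to be costly enough to outweigh an electrophilic C4 and an acidic H7. The forecaster reasoned that consuming the cumulated double bonds would release energy. It expected conjugation between a nitrogen lone pair and the remaining carbon-nitrogen double bond to add to that gain.

For the numbers that now come, the level is ωB97M-V/def2-TZVP//B3LYP-D3(BJ)/def2-SVP in the gas phase and the energies are given in electronic energy, unless something else is named; a barrier is counted from the separated molecules. The calculation arrives at a barrier in electronic energy above the separated molecules at ωB97M-V/def2-TZVP//B3LYP-D3(BJ)/def2-SVP in the gas phase that comes to 8.9 kcal/mol. On the height of this saddle point, the blind forecast of 25.0 kcal/mol for the barrier in electronic energy above the separated molecules at ωB97M-V/def2-TZVP//B3LYP-D3(BJ)/def2-SVP in the gas phase was 16.1 kcal/mol too high.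

With zero-point energy included, the step has a barrier in electronic energy with zero-point energy above the separated molecules at ωB97M-V/def2-TZVP//B3LYP-D3(BJ)/def2-SVP in the gas phase that comes to 7.3 kcal/mol. Passing to enthalpy, the calculation has a barrier in enthalpy above the separated molecules at ωB97M-V/def2-TZVP//B3LYP-D3(BJ)/def2-SVP in the gas phase that comes to 7.3 kcal/mol.

Free energy is the next kind. The free energy of activation is the difference in Gibbs free energy between the saddle point and the starting molecules, at a stated temperature and standard state, with enthalpy and entropy both counted. The harmonic treatment yields a barrier in free energy (harmonic, 1 atm) above the separated molecules at ωB97M-V/def2-TZVP//B3LYP-D3(BJ)/def2-SVP in the gas phase that comes to 16.9 kcal/mol. Treating the low modes after Grimme yields a barrier in free energy (low modes after Grimme, 1 atm) above the separated molecules at ωB97M-V/def2-TZVP//B3LYP-D3(BJ)/def2-SVP in the gas phase that comes to 19.0 kcal/mol. A change of standard state gives a barrier in free energy (harmonic, 1 M) above the separated molecules at ωB97M-V/def2-TZVP//B3LYP-D3(BJ)/def2-SVP in the gas phase that comes to 15.0 kcal/mol, and for the low modes after Grimme, a barrier in free energy (low modes after Grimme, 1 M) above the separated molecules at ωB97M-V/def2-TZVP//B3LYP-D3(BJ)/def2-SVP in the gas phase that comes to 17.1 kcal/mol.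

What remains is where the step leads. The step has a reaction energy in electronic energy between the minima at the two ends of the path at ωB97M-V/def2-TZVP//B3LYP-D3(BJ)/def2-SVP in the gas phase that comes to -8.7 kcal/mol. The same two minima show a reaction energy in electronic energy between the minima at the two ends of the path at B3LYP-D3(BJ)/def2-SVP in the gas phase that comes to -6.0 kcal/mol. The two sides show a reaction energy in electronic energy between the separate, relaxed molecules of the two sides at ωB97M-V/def2-TZVP//B3LYP-D3(BJ)/def2-SVP in the gas phase that comes to -21.1 kcal/mol. The blind forecast of -15.0 kcal/mol for the reaction energy in electronic energy between the separate, relaxed molecules of the two sides at ωB97M-V/def2-TZVP//B3LYP-D3(BJ)/def2-SVP in the gas phase was 6.1 kcal/mol too high.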